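Ethylthio member: `CCS/[CH:8]=[CH:2]/[CH:1]=[CH2:7].C[C:4]#[C:6]C#N>>CCS[C@H:8]1[CH:2]=[CH:1][CH2:7][C:6](C#N)=[C:4]1C`

Methyl member: `C/[CH:8]=[CH:2]/[CH:1]=[CH2:7].C[C:4]#[C:6]C#N>>C[C@@H:8]1[CH:2]=[CH:1][CH2:7][C:6](C#N)=[C:4]1C`

Read from left to right, both reactions drawn here are of one class: each is a Diels-Alder reaction with an alkyne as the dienophile.

Single change between the two: the group on C8, ethylthio in the ethylthio member, methyl in the methyl member. Everything else in the drawing is shared. C8 is itself a reacting atom, one that gains a bond in the reaction. In the ethylthio member a sulfur atom joins the ethyl chain to C8; in the methyl member a carbon atom is attached there. Each diene is an open chain of four carbons, C8, C2, C1 and C7, with double bonds C2-C8 and C7-C1 and a methylene end at C7. The partner is the same alkyne in both: C4 and C6 are triply bonded, C4 carries a methyl group and C6 a cyano group. Two bonds form, C7-C6 and C8-C4. C1-C2 rises to a double bond, C7-C1 and C2-C8 each drop to a single bond, and C6-C4 drops to a double bond. No bond breaks. Each product is a six-membered carbon ring with double bonds C1-C2 and C6-C4, a methylene at C7, and C8 as a stereocentre bearing the varied group.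

No lower barrier is named where the two lie within 1.0 kcal/mol; the level and the medium stay the same throughout: B3LYP-D3(BJ)/def2-SVP, in the gas phase; the two barriers have the same kind of zero: the separated molecules; the geometries come from B3LYP-D3(BJ)/def2-SVP for both kinds of energy, the harmonic frequencies from the same level; 298.15 K and 1 atm, ideal gas, are the conditions of the free energies; the free energy, unlike the electronic energy, counts that two separate molecules give up free motion to reach one saddle point.

The ethylthio member comes to a barrier of 17.5 kcal/mol in electronic energy, the methyl member to one of 18.7 kcal/mol: the ethylthio member has the lower barrier, by 1.2 kcal/mol.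

In free energy, the ethylthio member has a barrier of 31.0 kcal/mol and the methyl member one of 32.2 kcal/mol; the gap is 1.2 kcal/mol, and the lower barrier is the ethylthio member's.

The change from electronic energy to free energy moves the ethylthio member's barrier by +13.5 kcal/mol and the methyl member's by +13.5 kcal/mol; the gap, the methyl member's barrier less the ethylthio member's, stays at +1.2 kcal/mol: unchanged to the tenth.

Taking the counted pairs of the class together, 215 pairs of 239 reactions, a single barrier moves by a median of 12.5 kcal/mol, the gap of a pair by a median of 0.4 kcal/mol, signs left aside; eight of ten gaps stay within 0.7 kcal/mol; of the 138 pairs with a called gap in electronic energy the order is the same in free energy for 126, the other way round for none and too close to call for 12; this pair is one of those counted.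

With a further pair of the class in view, the estimate of the gap in free energy is the gap in electronic energy, to within 0.7 kcal/mol in eight cases of ten; a single barrier is another matter: its median move, 12.5 kcal/mol, is at least twice the gap's, 0.4 kcal/mol; these numbers leave aside how near the harmonic treatment comes to the truth.

This pair's gap moves by 0.0 kcal/mol, within the allowance of 0.7 kcal/mol; the order of the two holds, with the ethylthio member the lower in electronic energy as in free energy.

How often such an estimate holds was counted on some computed cases of the class; for further cases it may hold less often.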